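Start with what hangs on the reacting atoms in the drawing: `CC(C)(C)O[C:5](=[CH2:9])[CH2:8][Se@@:6](C)=[O:3]>>CC(C)(C)O[C:5]([CH2:9][O:3][Se:6]C)=[CH2:8]`. C5 carries a tert-butoxy group, bound through its oxygen, and stands between two carbons, C9 and C8. C9 is a bare methylene end, joined to C5 by the double bond of the reactant. C8 is a methylene as well, singly bonded to C5 on one side and to the selenium Se6 on the other. Se6 carries a methyl group and the oxygen O3, drawn with a double bond, and the reactant is drawn with a defined configuration at selenium. O3 has nothing on it but the selenium. The tert-butoxy group and the methyl group are spectators in the drawing: each sits on the same atom on both sides of the arrow.

The step drawn here, read from left to right, is a [2,3]-sigmatropic rearrangement of an allylic sulfoxide or selenoxide (the Mislow-Evans type).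

Now follow the atoms from left to right. O3 ends up on the methylene end of the alkene: C9-O3 forms as a new bond. At the other end of the chain, C8-Se6 breaks. That makes one bond formed and one bond broken, and the rest of the change is in bond orders along the chain. C9-C5 drops to a single bond. C5-C8 rises to a double bond, and C8 is now the methylene end of the alkene. Se6-O3 drops to a single bond, and the selenium stays attached to O3.

The product therefore reads as a chain: C9 carries O3, O3 carries Se6, and Se6 carries its methyl group. The tert-butoxy group is still on C5, which is still a carbon of a double bond. The configuration mark at selenium is gone from the drawing of the product. Nothing enters and nothing leaves, and the two structures are isomers. At the saddle point the reacting atoms C9, C5, C8, Se6 and O3 form a ring of five atoms.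

A bond's progress is the share made of its change in Wiberg bond order from end to end of the path; the energies, electronic, in the gas phase, at B3LYP-D3(BJ)/def2-SVP, count from the minimum at the reactant end of the path. This step's barrier is 10.4 kcal/mol and its reaction energy -19.1 kcal/mol. At the saddle point C9-O3 measures 2.16 Å (bond order 0.31) and C8-Se6 measures 2.56 Å (bond order 0.38). The 43 steps of its class, computed alike, have a median of 45% for how far the two forming and breaking bonds have come at the saddle point, and eight of ten lie between 39% and 48%; here it is 41% on the mean: this step lies inside that span. Up to a reaction energy of -10.6 kcal/mol, their median, these steps make up the more downhill half, with saddle points at a median of 42%; the other half at 47%: in this class the bonds have come less far at the saddle points of the more downhill steps; this step is of the more downhill half. Three classes computed alike, in the order of their median reaction energies, each with that median and with the median of how far the bonds have come at its saddle points: 31 steps of the kind a gas-phase insertion of a singlet carbene into the O-H bond of a single alcohol molecule: -60.7 kcal/mol, 59%; this step's own class, 43 steps: -10.6 kcal/mol, 45%; 38 steps of the kind an uncatalysed transfer of two hydrogens from an alcohol to an imine: +2.2 kcal/mol, 52%. Eight of ten or more of the steps of this step's class keep within 6 points of its median; allow for as much on a next step of the class; less far the more downhill that next step is. This step's barrier is better taken from ωB97M-V/def2-TZVP, which on the same geometries gives 19.0 kcal/mol. At ωB97M-V/def2-TZVP the median reaction energy for this step's class would be about -2 kcal/mol in place of -10.6 kcal/mol.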